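`[CH2:8]=[CH:2][CH:6]=[O:1].C1CO[CH:9]=[CH:3]C1`

Six atoms carry every change of bonding in this step: O1, C6, C2 and C8 of `[CH2:8]=[CH:2][CH:6]=[O:1]`, and C9 and C3 of `C1CO[CH:9]=[CH:3]C1`. At the saddle point these reacting atoms form a ring of six atoms, and its shape is endo. Read from the drawn structures, two new bonds appear: C8-C9 forms and O1-C3 forms. Within the first molecule, C8-C2 drops to a single bond, C6-O1 drops to a single bond, and C2-C6 rises to a double bond. In the second molecule, C9-C3 drops to a single bond. The product `[CH:2]1=[CH:6][O:1][C@H:3]2CCCO[C@H:9]2[CH2:8]1` holds both new bonds, so C9 and C3 are shared between two rings.

The saddle point and the minima on both sides were optimised at B3LYP-D3(BJ)/def2-SVP; the other levels discussed are single points on those structures. How high is the climb to this saddle point, what does the step give back, and how does each answer depend on the level named with it?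

A convention is needed before any value is quoted: energies are given in electronic energy at B3LYP-D3(BJ)/def2-SVP in the gas phase, unless something else is named, and a barrier is counted from the separated molecules. For the geometry's own level the calculation finds a barrier in electronic energy above the separated molecules at B3LYP-D3(BJ)/def2-SVP in the gas phase that comes to 23.0 kcal/mol. The accompanying result for the whole step is a -30.3 kcal/mol reaction energy in electronic energy between the separate, relaxed molecules of the two sides at B3LYP-D3(BJ)/def2-SVP in the gas phase.

The second level keeps the name of the method and exchanges the basis set. There the saddle point stands at a barrier in electronic energy above the separated molecules at B3LYP-D3(BJ)/6-31G(d)//B3LYP-D3(BJ)/def2-SVP in the gas phase that comes to 22.6 kcal/mol. As for the shift, in electronic energy in the gas phase, the change from B3LYP-D3(BJ)/def2-SVP to B3LYP-D3(BJ)/6-31G(d)//B3LYP-D3(BJ)/def2-SVP moves the barrier, counted from the separated molecules, by 0.4 kcal/mol, which counts as about the same. The step as a whole has a -29.5 kcal/mol reaction energy in electronic energy between the separate, relaxed molecules of the two sides at B3LYP-D3(BJ)/6-31G(d)//B3LYP-D3(BJ)/def2-SVP in the gas phase.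

The third level differs in both parts of its name. The single points yield a barrier in electronic energy above the separated molecules at M06-2X/6-311+G(d,p)//B3LYP-D3(BJ)/def2-SVP in the gas phase that comes to 28.5 kcal/mol, and the product side comes with a -31.5 kcal/mol reaction energy in electronic energy between the separate, relaxed molecules of the two sides at M06-2X/6-311+G(d,p)//B3LYP-D3(BJ)/def2-SVP in the gas phase. Set against the geometry's own level, in electronic energy in the gas phase, the change from B3LYP-D3(BJ)/def2-SVP to M06-2X/6-311+G(d,p)//B3LYP-D3(BJ)/def2-SVP raises the barrier, counted from the separated molecules, by 5.5 kcal/mol.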